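As drawn, `COC(=O)[N-:3]/[N+:8](C)=[N:6]/C.C1[CH:7]=[CH:4]1>>COC(=O)[N:3]1[N:8](C)[N:6](C)[C@H:7]2C[C@@H:4]12` places the ester group on N3 and methyl groups on N8 and N6, with the formal negative charge on N3 and the formal positive charge on N8, while C7 and C4 share a double bond inside a three-membered ring closed by a methylene group. The step drawn here, read from left to right, is a 1,3-dipolar cycloaddition of an azimine to an alkene. The new bonds are N6-C7 and N3-C4, and the product holds a ring of five atoms, N3, N8, N6, C7 and C4, fused to the three-membered ring.

From the structures alone, the double bond of the small ring would be an eager partner. The forecaster reasoned that this alkene should need little distortion to react. The forecaster thought that the ester on N3 should temper the reactivity of the dipole a little. The forecaster judged that the alkene's eagerness should count for more than this effect of the ester. For the overall energy, new carbon-nitrogen single bonds would replace pi bonds of the alkene and the dipole. The forecaster expected a further gain from the double bond of the small ring becoming a single bond. Against this, the lone pairs of three adjacent nitrogens should repel, and the ester should lose its conjugation with the dipole.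

The level is ωB97M-V/def2-TZVP//B3LYP-D3(BJ)/def2-SVP in the gas phase and the energies are given in electronic energy, unless something else is named; a barrier is counted from the separated molecules. This step's numbers are for its endo transition state. The calculation places the saddle point at a barrier of 4.4 kcal/mol in electronic energy above the separated molecules at ωB97M-V/def2-TZVP//B3LYP-D3(BJ)/def2-SVP in the gas phase. The blind forecast of 9.0 kcal/mol for the barrier in electronic energy above the separated molecules at ωB97M-V/def2-TZVP//B3LYP-D3(BJ)/def2-SVP in the gas phase came out 4.6 kcal/mol too high.

Other kinds of energy describe the same saddle point. With zero-point energy included, the step has a barrier of 5.7 kcal/mol in electronic energy with zero-point energy above the separated molecules at ωB97M-V/def2-TZVP//B3LYP-D3(BJ)/def2-SVP in the gas phase. Next comes a barrier of 4.9 kcal/mol in enthalpy above the separated molecules at ωB97M-V/def2-TZVP//B3LYP-D3(BJ)/def2-SVP in the gas phase. The next quantity is the one that governs the rate of a step, the difference between the saddle point and the chosen starting state with heat and disorder both counted. Here the calculation arrives at a barrier of 18.4 kcal/mol in free energy (harmonic, 1 atm) above the separated molecules at ωB97M-V/def2-TZVP//B3LYP-D3(BJ)/def2-SVP in the gas phase. The Grimme treatment of the low modes leads to a barrier of 18.3 kcal/mol in free energy (low modes after Grimme, 1 atm) above the separated molecules at ωB97M-V/def2-TZVP//B3LYP-D3(BJ)/def2-SVP in the gas phase. A switch of standard state leads to a barrier of 16.5 kcal/mol in free energy (harmonic, 1 M) above the separated molecules at ωB97M-V/def2-TZVP//B3LYP-D3(BJ)/def2-SVP in the gas phase. Both treatments at once yield a barrier of 16.4 kcal/mol in free energy (low modes after Grimme, 1 M) above the separated molecules at ωB97M-V/def2-TZVP//B3LYP-D3(BJ)/def2-SVP in the gas phase.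

The starting point of the count is a choice as well. The two partners also form a complex at the reactant end of the path, and from there the saddle point stands at a barrier of 8.9 kcal/mol in electronic energy above the complex of the two partners at ωB97M-V/def2-TZVP//B3LYP-D3(BJ)/def2-SVP in the gas phase. The free energy from that complex comes to a barrier of 12.6 kcal/mol in free energy (harmonic, 1 atm) above the complex of the two partners at ωB97M-V/def2-TZVP//B3LYP-D3(BJ)/def2-SVP in the gas phase. The gap between the two zeros has a value of its own. Counted from the complex of the two partners the barrier in electronic energy at B3LYP-D3(BJ)/def2-SVP in the gas phase is 7.1 kcal/mol higher than counted from the separated molecules. The depth of the complex is no sharp number here: in a double-zeta basis close partners borrow each other's basis functions, and that lowers both the complex and the transition state by a few kcal/mol against the separated molecules.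

The step leads to the product ring. The path closes with a reaction energy in electronic energy between the minima at the two ends of the path at ωB97M-V/def2-TZVP//B3LYP-D3(BJ)/def2-SVP in the gas phase that comes to -56.3 kcal/mol. The same two ends show a reaction energy in electronic energy between the minima at the two ends of the path at B3LYP-D3(BJ)/def2-SVP in the gas phase that comes to -52.7 kcal/mol. The relaxed molecules have a reaction energy in electronic energy between the separate, relaxed molecules of the two sides at ωB97M-V/def2-TZVP//B3LYP-D3(BJ)/def2-SVP in the gas phase that comes to -70.9 kcal/mol. The blind forecast of -52.0 kcal/mol for the reaction energy in electronic energy between the separate, relaxed molecules of the two sides at ωB97M-V/def2-TZVP//B3LYP-D3(BJ)/def2-SVP in the gas phase came out 18.9 kcal/mol too high.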